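`CC(C)(C)OC(=O)[CH:8]=[CH2:10].FC(F)(F)[C:5](=[O:2])[O:4][OH:1]>>CC(C)(C)OC(=O)[C@@H:8]1[CH2:10][O:1]1.FC(F)(F)[C:5]([OH:2])=[O:4]`

`N#Cc1ccc([CH:8]=[CH2:10])cc1.FC(F)(F)[C:5](=[O:2])[O:4][OH:1]>>N#Cc1ccc([C@H:8]2[CH2:10][O:1]2)cc1.FC(F)(F)[C:5]([OH:2])=[O:4]`

Read from left to right, both reactions drawn here are of one class: each is an epoxidation of an alkene by a peracid (the Prilezhaev reaction).

What stays the same in both reactions is the oxidant and everything that happens to it. The oxidant is trifluoroperacetic acid: a carbonyl carbon, C5, carries a trifluoromethyl group and a doubly bonded O2, and a peroxy chain runs from O4 through O1 to H1. Its partner in each reaction is a terminal alkene, with a double bond between the methylene end C10 and C8, which bears one hydrogen and one substituent. O1 is the atom handed over: C10-O1 and C8-O1 form, and O1 comes to bridge the two alkene carbons. O1-O4 breaks and O1-H1 breaks. H1 ends up on O2, where H1-O2 forms. C10-C8 drops to a single bond. Within the acid, O4-C5 rises to a double bond and C5-O2 drops to a single bond.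

The one group that is changed is the substituent on C8, an atom that gains a bond to O1. In the tert-butoxycarbonyl member, C8 is bonded to the carbonyl carbon of a tert-butyl ester, so the alkene is tert-butyl acrylate. In the 4-cyanophenyl member, C8 is bonded to a benzene ring with a cyano group at the ring position opposite that bond, so the alkene is a styrene that carries a cyano group. C10 carries no substituent in either member. Each reaction gives an epoxide, a three-membered ring of two carbons and one oxygen, with the changed group on one ring carbon. The second product in both is trifluoroacetic acid.

The two barriers have one kind of zero: the separated molecules; the kind of energy and the medium stay the same throughout: electronic energy, in the gas phase; which barrier is the lower is said only for gaps over 1.0 kcal/mol; the energies at both levels rest on the geometries optimised at B3LYP-D3(BJ)/def2-SVP.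

The tert-butoxycarbonyl member comes to a barrier of 7.6 kcal/mol at B3LYP-D3(BJ)/def2-SVP, the 4-cyanophenyl member to one of 8.1 kcal/mol; the gap, 0.5 kcal/mol, is too close to call.

The tert-butoxycarbonyl member's barrier stands at 9.9 kcal/mol and the 4-cyanophenyl member's at 8.6 kcal/mol at B3LYP-D3(BJ)/def2-TZVP; the gap is 1.3 kcal/mol, and the lower barrier is the 4-cyanophenyl member's.

Set against B3LYP-D3(BJ)/def2-SVP, B3LYP-D3(BJ)/def2-TZVP moves the tert-butoxycarbonyl member's barrier by +2.3 kcal/mol and the 4-cyanophenyl member's by +0.5 kcal/mol; the gap, the 4-cyanophenyl member's barrier less the tert-butoxycarbonyl member's, goes from +0.5 kcal/mol to -1.3 kcal/mol: a move of 1.8 kcal/mol.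

With 551 pairs of 404 reactions of this class counted, the sizes of the moves have these medians: 1.8 kcal/mol for a barrier, 0.5 kcal/mol for a gap; for eight of ten gaps the move is 1.0 kcal/mol or less; where the gap is called at B3LYP-D3(BJ)/def2-SVP, in 390 pairs, the order holds at B3LYP-D3(BJ)/def2-TZVP in 355, turns in none and is too close to call in 35; this pair is among those counted.

Where a further pair of the class comes in, the gap at B3LYP-D3(BJ)/def2-SVP stands for the gap at B3LYP-D3(BJ)/def2-TZVP, give or take 1.0 kcal/mol in eight cases of ten; a single barrier is another matter: its median move, 1.8 kcal/mol, is at least twice the gap's, 0.5 kcal/mol; what is counted is how the change of level carries through a pair, not the error of either level.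

For this pair the gap's move is 1.8 kcal/mol: beyond the 1.0 kcal/mol of eight in ten; too close to call at B3LYP-D3(BJ)/def2-SVP, the pair's order is called at B3LYP-D3(BJ)/def2-TZVP: the 4-cyanophenyl member has the lower barrier.

How often such an estimate holds was counted on some computed cases of the class; for further cases it may hold less often.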